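`C[S@@:5](=[O:8])[CH2:1][CH2:6]c1ccccc1F>>C[S:5][OH:8].Fc1ccccc1[CH:6]=[CH2:1]`

`COC(OC)[CH2:6][CH2:1][S@:5](C)=[O:8]>>COC(OC)[CH:6]=[CH2:1].C[S:5][OH:8]`

Taken from left to right as drawn, the one reaction is a sulfoxide syn elimination and so is the other.

A single group separates the two structures: C6 carries a 2-fluorophenyl ring in the 2-fluorophenyl member and a dimethoxymethyl group in the dimethoxymethyl member. Each left-hand side is one molecule, a sulfoxide in which S5 bears a methyl group, O8 and the carbon C1; C1 is joined to C6, and C6 bears H6 and the varied group. Each right-hand side is two molecules. One, common to both reactions, has S5 bonded to the methyl group and to O8, and O8 bonded to the former H6. The other is an alkene with C1 as its methylene end and C6 as its substituted carbon. In both members the H6-O8 bond forms, while the H6-C6 and C1-S5 bonds break. C6-C1 rises to a double bond, and the sulfur-oxygen bond is drawn double on the left-hand side and single on the right-hand side. The varied group stands on C6 on both sides, an atom whose bonds change. In the 2-fluorophenyl member a ring carbon is bonded to C6, and the fluorine stands on the neighbouring ring carbon. In the dimethoxymethyl member the carbon bonded to C6 bears both methoxy groups and a hydrogen.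

What is compared throughout is the reaction energy at B3LYP-D3(BJ)/def2-SVP in the gas phase; a difference of 1.0 kcal/mol or less is too close to call; above that, the lower reaction energy is the more negative or less positive one; either member's reaction energy is a difference between the separate, relaxed molecules of the two sides: right-hand side less left-hand side; structures are not part of the comparison: reactants and products are those of B3LYP-D3(BJ)/def2-SVP, and so are the harmonic frequencies; the conditions behind a free energy are an ideal gas at 1 atm for each molecule, and 298.15 K; one molecule ends as two in both reactions: translation and rotation are gained at the cost of vibration, a gain of entropy that the free energy counts and the electronic energy does not.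

For the reaction energy in electronic energy the calculation returns 12.0 kcal/mol for the 2-fluorophenyl member and 14.9 kcal/mol for the dimethoxymethyl member: a difference of 2.9 kcal/mol, and the 2-fluorophenyl member lies lower.

The 2-fluorophenyl member has a reaction energy of -3.8 kcal/mol in free energy, the dimethoxymethyl member one of -1.1 kcal/mol: a difference of 2.7 kcal/mol, and the 2-fluorophenyl member lies lower.

Run the dimethoxymethyl member's reaction forwards and the 2-fluorophenyl member's backwards, on paper: the energy of that exchange is the dimethoxymethyl member's reaction energy less the 2-fluorophenyl member's.

On going from electronic energy to free energy the reaction energy of the 2-fluorophenyl member shifts by -15.8 kcal/mol, the one of the dimethoxymethyl member by -16.0 kcal/mol; the difference between the two changes by 0.2 kcal/mol, from +2.9 kcal/mol to +2.7 kcal/mol.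

For this class the count runs over 74 pairs, which draw on 69 reactions: 0.8 kcal/mol is the median size of a difference's change, 15.5 kcal/mol that of a reaction energy's shift; in eight pairs out of ten the change is 1.5 kcal/mol or less; 47 pairs can be ranked in electronic energy, and in free energy the ranking is unchanged in 40, reversed in none and lost, as too close, in 7; that count includes this pair.

If a further pair from the class is to be judged, carry the difference in electronic energy over unchanged; eight times out of ten the difference in free energy lies within 1.5 kcal/mol of that; the ranking is kept in 40 of 47 ranked pairs; the 0.8 kcal/mol of a difference compares with 15.5 kcal/mol for a reaction energy on its own: at least double; agreement between the two settings is counted; the accuracy of the harmonic treatment is a separate matter.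

This pair: a change of 0.2 kcal/mol in the difference, within the 1.5 kcal/mol that covers eight pairs in ten; and the 2-fluorophenyl member keeps the lower reaction energy from electronic energy to free energy.

How often such an estimate holds was counted on some computed cases of the class; for further cases it may hold less often.

The def2-SVP basis is too small for the bonds of oxidised sulfur. The electronic reaction energies are better taken from ωB97M-V/def2-TZVP, which on the same geometries gives +19.1 kcal/mol for the 2-fluorophenyl member and +20.6 kcal/mol for the dimethoxymethyl member. In free energy that makes +3.3 kcal/mol for the 2-fluorophenyl member and +4.6 kcal/mol for the dimethoxymethyl member, which is uphill, not downhill.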